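I begin with the drawing: `CC(=O)[C:9]1=[CH:4][CH2:3][S:6](=O)(=O)[CH2:10][CH:2]=[C:7]1C>>CC(=O)/[C:9]([CH:4]=[CH2:3])=[C:7](\C)[CH:2]=[CH2:10].O=[S:6]=O`. Two methylene carbons, C3 and C10, sit on the sulfur S6, and S6 also carries two oxygens. C3 is bonded to C4, and C10 to C2. C4 is double-bonded to C9, and C9 bears the acetyl group. C2 is double-bonded to C7, and C7 bears a methyl group. C9 and C7 are joined to each other. I count seven atoms in the ring as drawn.

Now the right side. Sulfur dioxide stands alone there, so two bonds break: C3-S6 and C10-S6. The chain that stays behind is open. C3-C4 rises to a double bond, and so does C2-C10. C9-C7 rises to a double bond too. C4-C9 drops to a single bond, and C7-C2 drops to a single bond. That settles the bonds.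

The step drawn here, read from left to right, is a cheletropic loss of sulfur dioxide from a 2,7-dihydrothiepine 1,1-dioxide to a hexa-1,3,5-triene whose middle double bond is cis along the chain. In the triene that forms, the chain runs cis through the middle double bond, so the two other groups on that bond, one of them a methyl group, stand cis to each other; whether the bond is labelled E or Z depends only on the priority ranks of its groups.

The saddle point and the minima on both sides were optimised at B3LYP-D3(BJ)/def2-SVP. Every other level here is a single point on those geometries. How high is the barrier at the geometry's own level? What is the reaction energy? How far does each number differ from level to level?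

Before any number, I fix the convention: energies are given in electronic energy at B3LYP-D3(BJ)/def2-SVP in the gas phase, unless something else is named, and a barrier is counted from the reactant at its lowest located minimum. At the geometry's own level, the calculation gives a barrier of 23.1 kcal/mol at B3LYP-D3(BJ)/def2-SVP in the gas phase, in electronic energy, above the reactant at its lowest located minimum. The drawn step comes with an 18.5 kcal/mol reaction energy at B3LYP-D3(BJ)/def2-SVP in the gas phase, in electronic energy, between the separate, relaxed molecules of the two sides.

I change the basis set alone now. That single point yields a barrier of 25.6 kcal/mol at B3LYP-D3(BJ)/6-31G(d)//B3LYP-D3(BJ)/def2-SVP in the gas phase, in electronic energy, above the reactant at its lowest located minimum. For the step as a whole I read a 21.8 kcal/mol reaction energy at B3LYP-D3(BJ)/6-31G(d)//B3LYP-D3(BJ)/def2-SVP in the gas phase, in electronic energy, between the separate, relaxed molecules of the two sides. From B3LYP-D3(BJ)/def2-SVP to B3LYP-D3(BJ)/6-31G(d)//B3LYP-D3(BJ)/def2-SVP the barrier, counted from the reactant at its lowest located minimum, rises by 2.5 kcal/mol; both barriers are in electronic energy in the gas phase.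

Next I keep the basis set of the geometry's level and change the functional. The step now carries a barrier of 32.1 kcal/mol at PBE0-D3(BJ)/def2-SVP//B3LYP-D3(BJ)/def2-SVP in the gas phase, in electronic energy, above the reactant at its lowest located minimum. Its two sides stand apart by a 29.6 kcal/mol reaction energy at PBE0-D3(BJ)/def2-SVP//B3LYP-D3(BJ)/def2-SVP in the gas phase, in electronic energy, between the separate, relaxed molecules of the two sides. From B3LYP-D3(BJ)/def2-SVP to PBE0-D3(BJ)/def2-SVP//B3LYP-D3(BJ)/def2-SVP the barrier, counted from the reactant at its lowest located minimum, rises by 9.0 kcal/mol; both barriers are in electronic energy in the gas phase.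

Two levels remain, and each has a new functional and a new basis set. I take ωB97X-D/6-311+G(d,p) next. Here I find a barrier of 34.8 kcal/mol at ωB97X-D/6-311+G(d,p)//B3LYP-D3(BJ)/def2-SVP in the gas phase, in electronic energy, above the reactant at its lowest located minimum. The two sides stand apart by a 20.8 kcal/mol reaction energy at ωB97X-D/6-311+G(d,p)//B3LYP-D3(BJ)/def2-SVP in the gas phase, in electronic energy, between the separate, relaxed molecules of the two sides. From B3LYP-D3(BJ)/def2-SVP to ωB97X-D/6-311+G(d,p)//B3LYP-D3(BJ)/def2-SVP the barrier, counted from the reactant at its lowest located minimum, rises by 11.7 kcal/mol; both barriers are in electronic energy in the gas phase.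

Then comes ωB97M-V/def2-TZVP. The same saddle point now stands at a barrier of 40.3 kcal/mol at ωB97M-V/def2-TZVP//B3LYP-D3(BJ)/def2-SVP in the gas phase, in electronic energy, above the reactant at its lowest located minimum. The step comes with a 25.2 kcal/mol reaction energy at ωB97M-V/def2-TZVP//B3LYP-D3(BJ)/def2-SVP in the gas phase, in electronic energy, between the separate, relaxed molecules of the two sides. From B3LYP-D3(BJ)/def2-SVP to ωB97M-V/def2-TZVP//B3LYP-D3(BJ)/def2-SVP the barrier, counted from the reactant at its lowest located minimum, rises by 17.2 kcal/mol; both barriers are in electronic energy in the gas phase.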